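We start with what the forecaster could see: the structures on the board, the bonds that change, the level and the medium. It saw no number of the calculation. So let us draw what it had in front of it: `O=[N+]([O-])c1ccc(/[CH:5]=[CH:3]/[CH2:8][O:9][CH:4]=[CH2:2])cc1>>O=[N+]([O-])c1ccc([C@@H:5]([CH2:2][CH:4]=[O:9])[CH:3]=[CH2:8])cc1`.

As drawn, from left to right, this step is a Claisen-type [3,3]-sigmatropic rearrangement of an allyl vinyl or allyl aryl ether, sulfide or amine.

Reading the drawing, the aryl ring with its nitro group sits on C5, and C5 is double-bonded to C3. C3 is joined to C8, C8 to O9, O9 to C4, and C4 is double-bonded to C2. C2-C5 forms and O9-C8 breaks. C4-O9 rises to a double bond, and so does C8-C3, while C2-C4 and C3-C5 drop to a single bond. The six reacting atoms form a ring, and at the transition state they lie as a boat.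

Now the forecaster's line of thought. The forecaster reasoned that the aryl ring on C5 would lose some conjugation on the way to the product, but it thought that radical-like character on C5 at the transition state would roughly offset that loss. The forecaster argued that the boat would suffer eclipsing and a poor alignment of the breaking and forming bonds. It concluded that the barrier would lie above the usual range for unsubstituted systems. The forecaster reasoned that aryl stabilisation at C5 would favour a looser arrangement and lengthen C2-C5. It expected O9-C8 to be stretched as well. It pictured a geometry balanced overall, and it judged that the transition state would sit near the middle of the path.

Let us go to the geometry. The calculation starts us off with O9-C8 measuring 1.42 Å at the reactant end of the path. The optimised structure then has O9-C8 measuring 2.05 Å at the transition state. The forecast of 1.90 Å for O9-C8 came out 0.15 Å too short, which counts as a hit.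

Now we take the bond that forms, with C2-C5 measuring 1.55 Å at the product end of the path. In the ring of reacting atoms the computed structure has C2-C5 measuring 2.46 Å at the transition state. The forecast of 2.35 Å for C2-C5 came out 0.11 Å too short, which counts as a hit.

How far has each bond come? We need a scale for that: by bond order is meant the Wiberg bond order in the IAO basis, by charge the IAO charge, at B3LYP-D3(BJ)/def2-SVP. The two main bonds carry O9-C8 with a bond order of 0.33 at the transition state and C2-C5 with a bond order of 0.27. Around C4 we read C4-O9 with a bond order of 1.45 and C2-C4 with a bond order of 1.49. Around C3 we read C8-C3 with a bond order of 1.47 and C3-C5 with a bond order of 1.44. On the scale of change, O9-C8 has made 65% of its change in bond order, and C2-C5 has made 28% of its change in bond order. On average the two forming and breaking bonds stand at 46% of their change in bond order. The blind forecast that the transition state would be central holds: this is a central transition state.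

As for the sequence, along the path O9-C8 changes before C2-C5, and the path runs in one stage. The calculation adds a synchronicity of 0.60 at the transition state. On the oxygen we compare -0.33 e on O9 at the reactant end of the path with -0.42 e on O9 at the transition state. On its old partner we compare -0.04 e on C8 at the reactant end of the path with -0.13 e on C8 at the transition state.

That leaves the energies, and we fix the convention for them: the level is ωB97M-V/def2-TZVP//B3LYP-D3(BJ)/def2-SVP in the gas phase, the energies are given in electronic energy and a barrier is counted from the minimum at the reactant end of the path, unless something else is named. The overall step comes to a -13.0 kcal/mol reaction energy in electronic energy between the minima at the two ends of the path at ωB97M-V/def2-TZVP//B3LYP-D3(BJ)/def2-SVP in the gas phase.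

What does a continuum medium do? The barrier, counted from the reactant at its lowest located minimum, falls by 1.1 kcal/mol on the way from the gas phase into the SMD (solvation model based on density) continuum model of acetonitrile, at B3LYP-D3(BJ)/def2-SVP, in electronic energy. The barrier, counted from the reactant at its lowest located minimum, moves by 0.5 kcal/mol on the way from the gas phase into the SMD (solvation model based on density) continuum model of toluene, at B3LYP-D3(BJ)/def2-SVP, in electronic energy: the two values count as about the same.

Last comes the climb itself, across the functionals and basis sets. With the saddle point and the minima on both sides kept as optimised at B3LYP-D3(BJ)/def2-SVP, the barrier in electronic energy above the minimum at the reactant end of the path in the gas phase comes to 30.9 kcal/mol at B3LYP-D3(BJ)/def2-SVP, 29.6 kcal/mol at B3LYP-D3(BJ)/6-31G(d), 36.3 kcal/mol at ωB97X-D/6-311+G(d,p), 39.0 kcal/mol at ωB97X-D/def2-SVP and 37.6 kcal/mol at ωB97M-V/def2-TZVP. The blind forecast of 33.0 kcal/mol for the barrier in electronic energy above the minimum at the reactant end of the path at ωB97M-V/def2-TZVP//B3LYP-D3(BJ)/def2-SVP in the gas phase came out 4.6 kcal/mol too low.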